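Which bonds change in this acylsilane, and what barrier belongs to the step?

Let us take it from the drawing: `C[SiH:6](C)[C:7](c1cc(F)cc(F)c1)=[O:2]>>C[SiH:6](C)[O:2][C:7]c1cc(F)cc(F)c1`. The step drawn here, read from left to right, is a 1,2-shift of silicon from carbon to oxygen in an acylsilane.

Start with what sits on the reacting atoms of the reactant. Si6 carries two methyl groups and one hydrogen, and its fourth bond runs to C7. C7 is the carbonyl carbon: it holds O2 by a double bond, and its third neighbour is a carbon of a benzene ring. That ring bears two fluorine atoms, each meta to the ring carbon bonded to C7. O2 has C7 as its one partner.

Now read across the arrow. Si6 passes from C7 to O2: the Si6-C7 bond breaks and the Si6-O2 bond forms. C7-O2 drops to a single bond. In the product, O2 links Si6 and C7. C7 has two neighbours, O2 and the ring carbon, and the drawing gives it no hydrogen, which makes it a carbene carbon. The step starts from one molecule and ends in one molecule, an isomer of the reactant, and no atom on either side is drawn with a formal charge.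

Every structure stays as optimised in the gas phase; a solvent model changes the energy alone; a barrier is counted from the reactant at its lowest located minimum; barriers are told in electronic energy, at B3LYP-D3(BJ)/def2-SVP. The barrier of this step is 36.8 kcal/mol in the gas phase, 37.4 kcal/mol in a conductor-like polarizable continuum model of toluene, and the shift is +0.6 kcal/mol. Among the steps counted for the class, 105 in all, the shifts centre on a median of +0.5 kcal/mol, with eight of ten inside +0.1 kcal/mol to +0.9 kcal/mol; this step belongs to those counted and lies within that span. If a further step of this class is in question, the barrier in the conductor-like model of toluene is estimated as the one in the gas phase plus 0.5 kcal/mol, the margin being 0.4 kcal/mol, the farthest that the span runs from its median; the margin is as wide as the shift scatters in the class and says nothing of a model's accuracy; at 0.4 kcal/mol the margin is over half of the median's 0.5 kcal/mol: the rule says which way the barrier shifts rather than how far. Worked through for this step, 36.8 kcal/mol plus 0.5 kcal/mol equals 37.3 kcal/mol, while the conductor-like model of toluene gives 37.4 kcal/mol, so that 0.1 kcal/mol lies between the two, inside the margin; without the 0.5 kcal/mol of the rule the gap is 0.6 kcal/mol.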